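`C/[C:4](CC#N)=[S+:6]\[O-:8].c1coc([C:1]#[CH:3])n1>>C[C@:4]1(CC#N)[S:6][O:8][CH:3]=[C:1]1c1ncco1`

`COC/[C:4](C)=[S+:6]/[O-:8].c1coc([C:1]#[CH:3])n1>>COC[C@:4]1(C)[S:6][O:8][CH:3]=[C:1]1c1ncco1`

As drawn, from left to right, either reaction is a 1,3-dipolar cycloaddition of a sulfine (a thiocarbonyl oxide) to an alkyne.

One change only: the cyanomethyl member carries a cyanomethyl group on C4 of the sulfine, and the methoxymethyl member carries a methoxymethyl group there. In both sulfines, C4 also holds a methyl group and is double-bonded to S6, which bears the formal positive charge; O8, attached to S6, bears the formal negative charge. Both members use the same alkyne, an oxazole ring with an ethynyl group on it. Its C1 is attached to the oxazole ring at the ring carbon between oxygen and nitrogen, and C3 is the terminal carbon with its hydrogen.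

The same two bonds form in both members: C4-C1 and O8-C3. C4-S6 drops to a single bond. C1-C3, a triple bond in the alkyne, is a double bond in the product. The changed group sits directly on C4, an atom that gains a bond.

Each product is a neutral five-membered ring, running C4, S6, O8, C3, C1 and back to C4. C4 holds the methyl group and the varied group, C1 holds the oxazole ring, and C3 keeps its hydrogen.

The barriers are given in electronic energy, in the gas phase; a gap is called only where it is larger than 1.0 kcal/mol; a barrier means, for both members, the height above the separated molecules; both levels use one set of geometries, optimised at B3LYP-D3(BJ)/def2-SVP.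

The barriers at M06-2X/def2-TZVP are 20.7 kcal/mol for the cyanomethyl member and 19.4 kcal/mol for the methoxymethyl member: the methoxymethyl member has the lower barrier, by 1.3 kcal/mol.

At ωB97M-V/def2-TZVP the barrier is 19.7 kcal/mol for the cyanomethyl member and 19.2 kcal/mol for the methoxymethyl member; the gap, 0.5 kcal/mol, is too close to call.

With the change of level the cyanomethyl member's barrier moves by -1.0 kcal/mol and the methoxymethyl member's by -0.2 kcal/mol; taken as the methoxymethyl member's barrier less the cyanomethyl member's, the gap is -1.3 kcal/mol at M06-2X/def2-TZVP and -0.5 kcal/mol at ωB97M-V/def2-TZVP, a move of 0.8 kcal/mol.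

For the 566 pairs counted in this class, which 461 reactions make up, a gap moves by 0.2 kcal/mol in the median where a barrier moves by 0.6 kcal/mol (sizes alone), and by 0.5 kcal/mol or less in eight pairs of ten; 259 of the pairs have a gap that is called at M06-2X/def2-TZVP: at ωB97M-V/def2-TZVP the order is kept in 251 of these, turned round in none and too close to call in 8; the count takes in this pair too.

Should a further pair of this class come up, the gap at M06-2X/def2-TZVP carries over to ωB97M-V/def2-TZVP as it is, within 0.5 kcal/mol in eight cases of ten; against a gap's 0.2 kcal/mol, a barrier's own median move is 0.6 kcal/mol: twice as much or more; none of these numbers says how accurate either level is.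

For this pair the gap's move is 0.8 kcal/mol: beyond the 0.5 kcal/mol that covers eight cases of ten; the methoxymethyl member has the lower barrier at M06-2X/def2-TZVP; at ωB97M-V/def2-TZVP the two are too close to call.

How often such an estimate holds was counted on some computed cases of the class; for further cases it may hold less often.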